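The bonds to be made and broken stand in the reaction as drawn, `[BH3-:1][NH3+:5].N#Cc1ccc(C[CH:4]=[O:2])cc1>>[BH2:1][NH2:5].N#Cc1ccc(C[CH2:4][OH:2])cc1`: H5-O2 and H1-C4 form, H5-N5 and B1-H1 break. As drawn, from left to right, this step is a transfer of two hydrogens from an amine borane to a carbonyl group. The molecule that gives up both hydrogens is `[BH3-:1][NH3+:5]`. Boron B1 and nitrogen N5 are joined by the single bond B1-N5; B1 carries three hydrogens and a formal negative charge, and N5 carries three hydrogens and a formal positive charge. H1 is one of the hydrogens on B1, and H5 is one of the hydrogens on N5, so the two hydrogens that travel start on neighbouring atoms. The molecule that receives them is the aldehyde `N#Cc1ccc(C[CH:4]=[O:2])cc1`. Its carbonyl group is the pair C4 and O2, joined by a double bond; C4 bears one hydrogen and a methylene group, and O2 bears no further atom. That methylene group is attached to a benzene ring of six carbon atoms, and a cyano group stands on the ring carbon para to it. Neither the ring nor the cyano group holds a bond that changes. H5 moves to O2 and H1 moves to C4: the hydrogen from nitrogen ends on oxygen, and the hydrogen from boron ends on carbon. In the same step C4-O2 drops to a single bond. C4 then carries two hydrogens, its original one and the former H1, along with the methylene group, and O2 carries the former H5. The aldehyde has become the alcohol `N#Cc1ccc(C[CH2:4][OH:2])cc1`, with the methylene group, the ring and the cyano group as drawn in the aldehyde. The other product is `[BH2:1][NH2:5]`, in which B1 and N5 each carry two hydrogens and the formal charges of the reactant are gone. B1-N5 is drawn as a single bond on both sides of the arrow. Each travelling hydrogen passes between an atom of one molecule and an atom of the other, and a path followed from the saddle point runs down to both ends of the step. How far have H5-O2, H1-C4, H5-N5 and B1-H1 come at the saddle point? Energies are electronic, at B3LYP-D3(BJ)/def2-SVP in the gas phase, counted from the complex of the two partners; how far a bond has come means the share made of its change in Wiberg bond order between the path's two ends. This step's barrier is 8.3 kcal/mol and its reaction energy -18.8 kcal/mol. The saddle point in numbers: H5-O2 1.39 Å (bond order 0.28), H1-C4 1.38 Å (bond order 0.43), H5-N5 1.14 Å (bond order 0.61) and B1-H1 1.38 Å (bond order 0.50). The 97 steps of its class, computed alike, have a median of 38% for how far the four forming and breaking bonds have come at the saddle point, and eight of ten lie between 35% and 41%; here it is 38% on the mean: this step lies inside that span. Up to a reaction energy of -15.3 kcal/mol, their median, these steps make up the more downhill half, with saddle points at a median of 38%; the other half at 39%: in this class the two halves do not part clearly; this step is of the more downhill half. From class to class: of the 87 classes computed alike, the third whose median reaction energies are the most downhill (-107.9 kcal/mol to -31.5 kcal/mol) has its classes' saddle points at a median of 27%, the middle third 39%, the third at the uphill end (-9.5 kcal/mol to +39.7 kcal/mol) 51%; this step's class, at -15.3 kcal/mol, is of the middle third; for related steps textbooks know this direction, the more downhill the earlier the saddle point, as the Hammond postulate.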